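In the drawing `C/[N+:4]([CH2-:3])=[CH:6]/[C:5](C)=[O:2].C[Se][CH:1]=[CH2:10]>>C[Se][C@@H:1]1[CH2:3][N:4](C)[C@H:6]([C:5](C)=[O:2])[CH2:10]1`, the left-hand molecule carries an acetyl group on C6 and a methyl group on N4, and the right-hand molecule carries a methylseleno group on C1. As drawn, from left to right, this step is a 1,3-dipolar cycloaddition of an azomethine ylide to an alkene. The ylide `[CH2-:3]/[N+:4](C)=[CH:6]\[C:5](C)=[O:2]` has C3 as a methylene end with a formal negative charge, bonded to N4, which has a formal positive charge and a double bond to C6; C6 bears one hydrogen beside the acetyl group. The alkene `[CH2:10]=[CH:1][Se]C` is methyl vinyl selenide: its double bond C1-C10 joins C1, which bears one hydrogen beside the selenium, to C10, a methylene end. The product `C[Se][C@H:1]1[CH2:10][C@@H:6]([C:5](C)=[O:2])[N:4](C)[CH2:3]1` is a neutral pyrrolidine, a five-membered ring of C1, C3, N4, C6 and C10. Two bonds form, C6-C10 and C3-C1, and each is new on the product side. C1-C10 drops to a single bond. The bond from N4 to C6 is single in the product, where neither N4 nor C3 has a formal charge. C1 and C6 are stereocentres in the drawn product.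
Each reaction energy is taken between the separate, relaxed molecules of the two sides; the comparison is of electronic energies in the gas phase; one set of geometries, optimised at B3LYP-D3(BJ)/def2-SVP, serves both levels. The reaction energy of this step is -50.1 kcal/mol at B3LYP-D3(BJ)/def2-SVP, -55.1 kcal/mol at ωB97M-V/def2-TZVP; that is a shift of -5.0 kcal/mol. Over 449 counted steps of this class, the median shift is -6.9 kcal/mol, with eight of ten between -8.5 kcal/mol and -5.0 kcal/mol; this step is among those counted and lies at the upper end of that span. On a further step of the class, take 6.9 kcal/mol off its reaction energy at B3LYP-D3(BJ)/def2-SVP to estimate the one at ωB97M-V/def2-TZVP, usually to within 1.9 kcal/mol, as far as that span reaches from the median; such a margin covers the move from one level to the other and says nothing of the error left at the second. Applied to this step, the rule turns -50.1 kcal/mol into -57.0 kcal/mol (less 6.9 kcal/mol); at ωB97M-V/def2-TZVP the calculation gives -55.1 kcal/mol; the two values lie 1.9 kcal/mol apart, inside the margin.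

How often such an estimate holds was counted on some computed cases of the class; for further cases it may hold less often.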